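Let us start with what the forecaster could see and what it could not. On the board it had the two drawn molecules, the list of bonds that change, and the question; of the calculation it had nothing. We have the same drawing in front of us: partner A is `[CH2-:8]/[O+:3]=[N:2]/O`, which bears N2, O3 and C8, and partner B is `C#[CH:1]`, which bears C1 and H1. In partner A the methylene carbon C8 is drawn with a negative formal charge and its neighbour O3 with a positive one, O3 is drawn doubly bonded to N2, and N2 carries a hydroxyl group. In partner B the carbon C1 sits at one end of a triple bond and carries H1. The product is `C#[C:1][N:2](O)[O:3][CH3:8]`. To get there, C8-H1 forms, N2-C1 forms, and C1-H1 breaks.

Now the reasoning from the drawing alone. The forecaster reasoned that C8 would pull H1 away from C1, and that N2 would catch C1 while this happens. It expected a large driving force, since a species drawn with separated charges would become a neutral molecule. The forecaster argued that a strongly nucleophilic carbon and a fairly acidic acetylenic hydrogen should keep the climb small. From the same driving force it concluded that the transition state should come early. The forecaster pictured C1-H1 as only partly stretched at that point, and it pictured C8-H1 as still long.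

We turn to the optimised saddle point, and we take the geometry bond by bond. The hydrogen starts out with C1-H1 at 1.08 Å at the reactant end of the path. When we reach the top of the path, the calculation has C1-H1 at 1.19 Å at the transition state. On this distance, the forecast of 1.28 Å for C1-H1 is 0.09 Å longer than the calculated value and counts as a hit. The other side of the same hydrogen is the contact to the methylene carbon, and the saddle point shows C8-H1 at 1.64 Å. The forecast of 1.55 Å for C8-H1 is 0.09 Å shorter than the calculated value and counts as a hit. For scale we write next to it C8-H1 at 1.10 Å at the product end of the path. The third contact joins the two heavy atoms, and there we find N2-C1 at 1.91 Å at the transition state, to be set beside N2-C1 at 1.36 Å at the product end of the path.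

Lengths are one way of asking how far things have come; bond orders are another. A word on the convention: by bond order is meant the Wiberg bond order in the IAO basis, by charge the IAO charge, at B3LYP-D3(BJ)/def2-SVP. At the saddle point we read a C1-H1 bond order of 0.68 at the transition state and a C8-H1 bond order of 0.27. For the carbon-nitrogen contact the same analysis yields an N2-C1 bond order of 0.46. Counted as shares of the whole change, C8-H1 stands at 28% of its change in bond order, and C1-H1 stands at 27% of its change in bond order. For the two bonds to the hydrogen, C8-H1 and C1-H1 are about equally far along at the transition state. For the heavy-atom contact, N2-C1 stands at 41% of its change in bond order at the transition state. Over the whole set, on average the three forming and breaking bonds stand at 32% of their change in bond order. As to where on the path the saddle point lies, the blind forecast that the transition state would be early holds: this is an early transition state.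

That leaves the height of the climb. Before we write an energy on the board we fix the convention: energies are given in electronic energy at ωB97M-V/def2-TZVP//B3LYP-D3(BJ)/def2-SVP in the gas phase, unless something else is named, and a barrier is counted from the separated molecules. We can ask what each molecule pays to reach its shape at the saddle point, and what the pair gets back: the 11.8 kcal/mol of electronic energy to distort partner A, the 11.3 kcal/mol of electronic energy to distort partner B and the electronic interaction energy of -11.3 kcal/mol between them add up to the barrier of 11.8 kcal/mol in electronic energy above the separated molecules at B3LYP-D3(BJ)/def2-SVP in the gas phase. With the geometries kept, a second functional returns a 14.7 kcal/mol barrier in electronic energy above the separated molecules at M06-2X/def2-TZVP//B3LYP-D3(BJ)/def2-SVP in the gas phase. The third functional on our board comes out with a 15.2 kcal/mol barrier in electronic energy above the separated molecules at ωB97M-V/def2-TZVP//B3LYP-D3(BJ)/def2-SVP in the gas phase. On the barrier, then, the blind forecast of 12.0 kcal/mol for the barrier in electronic energy above the separated molecules at ωB97M-V/def2-TZVP//B3LYP-D3(BJ)/def2-SVP in the gas phase lies 3.2 kcal/mol under the calculated value.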